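As drawn in `FC(F)(F)C[C:6]#[CH:2].C[S:9][OH:4]>>C[S@:9]([C:6](CC(F)(F)F)=[CH2:2])=[O:4]`, C2 carries one hydrogen, C6 carries a methylene group with the trifluoromethyl group on it, S9 carries a methyl group, and O4 carries H4. The step drawn here, read from left to right, is a syn addition of a sulfenic acid to an alkyne over five centres, giving the vinyl sulfoxide. The left-hand molecule is a terminal alkyne, with C2 as its end carbon and C6 as its internal carbon. The other reactant is the sulfenic acid, a sulfur bound to oxygen, with H4 on that oxygen. Two bonds form and one breaks. C6-S9 forms, placing sulfur on the internal carbon. O4-H4 breaks and C2-H4 forms: H4 passes from oxygen to the end carbon, which now has two hydrogens as a methylene end. C2-C6 is a triple bond in the alkyne and a double bond in the product. In the product, C6 carries S9, C2 and the methylene group of the side chain. The sulfur-oxygen link is single in the acid and drawn double in the product, where S9 bears the methyl group, O4 and C6, with one configuration drawn at sulfur. The level is B3LYP-D3(BJ)/def2-SVP throughout, and the kind of energy is electronic; each barrier stands above the separated molecules; a solvent model enters by single points alone, on the geometries optimised in the gas phase. For this step the calculation gives a barrier of 7.2 kcal/mol in the gas phase and of 8.7 kcal/mol in a conductor-like polarizable continuum model of toluene: the change of medium shifts the barrier by +1.5 kcal/mol. Looking at all 338 counted steps of this class, the median shift of the barrier is +1.8 kcal/mol; eight of ten lie between +1.4 kcal/mol and +2.1 kcal/mol; this step is one of the counted; it lies within that span. Should a further step of the class come up, the barrier in the gas phase plus 1.8 kcal/mol serves as the estimate of the one in the conductor-like model of toluene, the margin being 0.4 kcal/mol (so far does the span reach from its median); the margin is on the shift alone, not on how true the continuum model is. Worked through for this step, 7.2 kcal/mol plus 1.8 kcal/mol equals 9.0 kcal/mol, and the calculation in the conductor-like model of toluene has 8.7 kcal/mol, so that 0.3 kcal/mol lies between the two, inside the margin; the barrier in the gas phase, left as it is, lies 1.5 kcal/mol from the value computed in the conductor-like model of toluene.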